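Which bonds change between which labelled atoms in the step `[CH:6]#[N+:4][NH-:1].CC(C)/[CH:2]=[CH:5]/C>>CC(C)[C@@H:2]1[CH:6]=[N:4][NH:1][C@H:5]1C`, and what stands on each reacting atom?

The groups on the reacting atoms can be read off the two reactants. In `[CH:6]#[N+:4][NH-:1]` the carbon end, C6, bears one hydrogen and no carbon group; the terminal nitrogen, N1, bears one hydrogen and a formal negative charge; and the central nitrogen, N4, bears a formal positive charge and no hydrogen. In `CC(C)/[CH:2]=[CH:5]/C` each alkene carbon bears one hydrogen and one alkyl group: C2 carries the isopropyl group and C5 the methyl group, and these two groups are drawn trans across C2-C5.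

The step drawn here, read from left to right, is a 1,3-dipolar cycloaddition of a nitrile imine to an alkene.

The four reacting ends meet in two pairs. C6 of the nitrile imine is joined to C2, the alkene carbon with the isopropyl group, and N1 is joined to C5, the alkene carbon with the methyl group. Two bonds form in the same step: C6-C2 and N1-C5. C2-C5 drops to a single bond. C6-N4, a triple bond in the drawn reactant, is a double bond in the drawn product. Every atom of both reactants ends up in one molecule, `CC(C)[C@@H:2]1[CH:6]=[N:4][NH:1][C@H:5]1C`. This product is a neutral ring of five atoms, C2, C6, N4, N1 and C5, and the formal charges on N4 and N1 are gone. C2 and C5 are now ring stereocentres, each bearing its alkyl group and one hydrogen, C6 keeps its hydrogen, and N1 keeps its hydrogen.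

Barriers from the separated molecules, in electronic energy, in the gas phase, on geometries optimised at B3LYP-D3(BJ)/def2-SVP. This step's barrier is 6.2 kcal/mol at B3LYP-D3(BJ)/def2-SVP and 9.9 kcal/mol at ωB97M-V/def2-TZVP: it moves by +3.7 kcal/mol. Of its class 173 steps are computed alike: for them that move has a median of +3.7 kcal/mol, and eight of ten lie between +3.0 kcal/mol and +5.3 kcal/mol: this step lies inside that span. In eight of ten or more of these steps the class's median, added to the barrier at B3LYP-D3(BJ)/def2-SVP, gave the barrier at ωB97M-V/def2-TZVP to within 1.6 kcal/mol: on a next step of the class computed alike allow for that much. Held against this step: the sum, 9.9 kcal/mol, lies 0.0 kcal/mol from the barrier at ωB97M-V/def2-TZVP, 9.9 kcal/mol: inside the allowance.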